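Which bonds have to be made and broken in this reaction? Here it is, with its labels: `Fc1cccc([C@@H:7]2[CH:2]=[CH:3][CH2:1][CH:10]=[CH:9]2)c1>>Fc1cccc(-[c:7]2[cH:2][cH:3][cH:1][cH:10][cH:9]2)c1.[H][H]`. One bond forms, H7-H1, and two bonds break, H7-C7 and C1-H1. The step drawn here, read from left to right, is a loss of dihydrogen from a cyclohexa-1,4-diene to an arene.

Now look at the left-hand side with me. What is this molecule? It is a six-membered carbon ring with two double bonds, C2-C3 and C10-C9. Walk round it and you meet C7, C2, C3, C1, C10, C9, and then C7 again. C7 and C1 are the two saturated ring carbons, and they stand opposite each other in the ring. Each carries a hydrogen that you have to keep track of: H7 on C7, H1 on C1.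

What else sits on those two carbons? C7 bears one substituent beside H7: a fluorophenyl group, joined through a single bond, with the fluorine meta to that link. C1 bears no substituent at all: beside H1 it has a second hydrogen, and that one stays on C1 in the product. And the neighbours? C2 and C9 flank C7, C3 and C10 flank C1, and each of those four carbons carries one hydrogen and nothing else.

Now the right-hand side. What comes out? Two molecules. One is a fluorobiphenyl, in which the former diene ring is an arene ring, still joined through C7 to the fluorophenyl group. The other is dihydrogen, made of H7 and H1, one hydrogen from each of the two saturated carbons. In the product C7 carries no hydrogen, and C1 carries one.

What happens to the ring bonds? C7-C2, C7-C9, C3-C1 and C1-C10 are single bonds in the diene, and each gains double-bond character. C2-C3 and C10-C9 are the double bonds of the diene, and in the product they stand as ring bonds of the arene beside the other four.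

A path was followed from the saddle point down to both ends. Keep your eye on three bonds: H7-H1, H7-C7 and C1-H1. How far have they come at the saddle point of this step, and where does that stand among its like?

How far a bond has come means the share that it has made of its change in Wiberg bond order between the path's two ends; energies are electronic, at B3LYP-D3(BJ)/def2-SVP, in the gas phase, counted from the minimum at the reactant end of the path. 45.2 kcal/mol up to the saddle point, -6.3 kcal/mol from end to end of the path. The saddle point in numbers: H7-H1 1.05 Å (bond order 0.40), H7-C7 1.50 Å (bond order 0.46) and C1-H1 1.46 Å (bond order 0.49). The 45 steps of its class, computed alike, have a median of 47% for how far the three forming and breaking bonds have come at the saddle point, and eight of ten lie between 46% and 48%; here it is 46% on the mean: this step lies at the lower edge of that span. Up to a reaction energy of -3.4 kcal/mol, their median, these steps make up the more downhill half, with saddle points at a median of 46%; the other half at 48%: in this class the bonds have come less far at the saddle points of the more downhill steps; this step is of the more downhill half. From class to class: of the 87 classes computed alike, the third whose median reaction energies are the most downhill (-107.9 kcal/mol to -31.5 kcal/mol) has its classes' saddle points at a median of 27%, the middle third 39%, the third at the uphill end (-9.5 kcal/mol to +39.7 kcal/mol) 51%; this step's class, at -3.4 kcal/mol, is of the last third; for related steps textbooks know this direction, the more downhill the earlier the saddle point, as the Hammond postulate.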